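`Cl[C:8]#[N+:2][N-:7]c1ccccc1.C[C:3](C)=[CH2:4]`

C8 carries a chlorine atom and N7 carries a phenyl group, with N2 between them. In the partner, C3 carries two methyl groups and C4 is a methylene end. The reaction as drawn is `Cl[C:8]#[N+:2][N-:7]c1ccccc1.C[C:3](C)=[CH2:4]>>C[C:3]1(C)[N:7](c2ccccc2)[N:2]=[C:8](Cl)[CH2:4]1`.

What kind of step is this? The step drawn here, read from left to right, is a 1,3-dipolar cycloaddition of a nitrile imine to an alkene. Two bonds form, C8-C4 and N7-C3. C4-C3 drops to a single bond. C8-N2 is drawn triple on the left and double on the right. The product holds a ring of five atoms.

What should the groups do to the barrier? The forecaster reasoned that the two methyl groups would make the alkene electron-rich. It expected the filled orbital of the alkene to meet the empty orbital of the nitrile imine. It thought that the chlorine on C8 would lower that empty orbital. The phenyl group on N7 should slightly temper reactivity.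

What should the step release? The forecaster reasoned that two new sigma bonds would replace two pi bonds. It expected a high-energy dipole to become a closed-shell ring with a conjugated link between nitrogen and phenyl. The two methyl groups on C3 should favour ring closure. The forecaster concluded that the step would be exothermic.

How high is the climb? What follows is electronic energy at ωB97M-V/def2-TZVP on geometries from B3LYP-D3(BJ)/def2-SVP in the gas phase, with each barrier counted from the complex of the two partners, wherever nothing else is named. The calculation finds a barrier of 8.4 kcal/mol in electronic energy above the complex of the two partners at ωB97M-V/def2-TZVP//B3LYP-D3(BJ)/def2-SVP in the gas phase. The blind forecast of 11.0 kcal/mol for the barrier in electronic energy above the complex of the two partners at ωB97M-V/def2-TZVP//B3LYP-D3(BJ)/def2-SVP in the gas phase was 2.6 kcal/mol too high.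

What happens to that value as the kind of energy changes? Zero-point energy is the first term to enter, giving a barrier of 8.4 kcal/mol in electronic energy with zero-point energy above the complex of the two partners at ωB97M-V/def2-TZVP//B3LYP-D3(BJ)/def2-SVP in the gas phase. The barrier, counted from the complex of the two partners, moves by 0.0 kcal/mol when electronic energy with zero-point energy takes the place of electronic energy at B3LYP-D3(BJ)/def2-SVP in the gas phase: the two values count as about the same.

The enthalpy of activation is the difference in enthalpy between the saddle point and the minimum from which the climb starts. Next in line stands a barrier of 7.6 kcal/mol in enthalpy above the complex of the two partners at ωB97M-V/def2-TZVP//B3LYP-D3(BJ)/def2-SVP in the gas phase. The barrier, counted from the complex of the two partners, moves by 0.8 kcal/mol when enthalpy takes the place of electronic energy at B3LYP-D3(BJ)/def2-SVP in the gas phase: the two values count as about the same.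

Free energy comes next, with a barrier of 10.3 kcal/mol in free energy (harmonic, 1 atm) above the complex of the two partners at ωB97M-V/def2-TZVP//B3LYP-D3(BJ)/def2-SVP in the gas phase. The barrier, counted from the complex of the two partners, rises by 1.9 kcal/mol when free energy (harmonic, 1 atm) takes the place of electronic energy at B3LYP-D3(BJ)/def2-SVP in the gas phase. A separate treatment of the low modes yields a barrier of 9.5 kcal/mol in free energy (low modes after Grimme, 1 atm) above the complex of the two partners at ωB97M-V/def2-TZVP//B3LYP-D3(BJ)/def2-SVP in the gas phase. The change of standard state comes last, with a barrier of 10.3 kcal/mol in free energy (harmonic, 1 M) above the complex of the two partners at ωB97M-V/def2-TZVP//B3LYP-D3(BJ)/def2-SVP in the gas phase and a barrier of 9.5 kcal/mol in free energy (low modes after Grimme, 1 M) above the complex of the two partners at ωB97M-V/def2-TZVP//B3LYP-D3(BJ)/def2-SVP in the gas phase.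

What does the method do to the barrier? Keeping the structures of the saddle point and of the minima on both sides as B3LYP-D3(BJ)/def2-SVP gave them, the barrier in electronic energy above the complex of the two partners in the gas phase is 5.2 kcal/mol at B3LYP-D3(BJ)/def2-SVP, 6.2 kcal/mol at B3LYP-D3(BJ)/def2-TZVP, 4.9 kcal/mol at PBE0-D3(BJ)/def2-SVP, 8.3 kcal/mol at ωB97X-D/def2-SVP and 8.4 kcal/mol at ωB97M-V/def2-TZVP. Set against the level of the geometries, the two hybrid functionals part ways. In electronic energy in the gas phase, the change from B3LYP-D3(BJ)/def2-SVP to PBE0-D3(BJ)/def2-SVP//B3LYP-D3(BJ)/def2-SVP moves the barrier, counted from the complex of the two partners, by 0.3 kcal/mol: the two values count as about the same. In electronic energy in the gas phase, the change from B3LYP-D3(BJ)/def2-SVP to ωB97X-D/def2-SVP//B3LYP-D3(BJ)/def2-SVP raises the barrier, counted from the complex of the two partners, by 3.1 kcal/mol.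

What does a surrounding medium do? The first solvent comes with two continuum models. The barrier, counted from the complex of the two partners, moves by 0.6 kcal/mol on the way from the gas phase into a conductor-like polarizable continuum model of acetonitrile, at B3LYP-D3(BJ)/def2-SVP, in electronic energy: the two values count as about the same. The barrier, counted from the complex of the two partners, moves by 0.3 kcal/mol on the way from the gas phase into the SMD (solvation model based on density) continuum model of acetonitrile, at B3LYP-D3(BJ)/def2-SVP, in electronic energy: the two values count as about the same. The second solvent comes with the same pair. The barrier, counted from the complex of the two partners, moves by 0.3 kcal/mol on the way from the gas phase into a conductor-like polarizable continuum model of toluene, at B3LYP-D3(BJ)/def2-SVP, in electronic energy: the two values count as about the same. The barrier, counted from the complex of the two partners, moves by 0.2 kcal/mol on the way from the gas phase into the SMD (solvation model based on density) continuum model of toluene, at B3LYP-D3(BJ)/def2-SVP, in electronic energy: the two values count as about the same.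

Where does the step lead? The calculation reports a -61.5 kcal/mol reaction energy in electronic energy between the minima at the two ends of the path at B3LYP-D3(BJ)/def2-SVP in the gas phase. It also reports a -69.0 kcal/mol reaction energy in electronic energy between the minima at the two ends of the path at ωB97M-V/def2-TZVP//B3LYP-D3(BJ)/def2-SVP in the gas phase. The blind forecast of -47.0 kcal/mol for the reaction energy in electronic energy between the minima at the two ends of the path at ωB97M-V/def2-TZVP//B3LYP-D3(BJ)/def2-SVP in the gas phase was 22.0 kcal/mol too high.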